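For the reaction `C=[C:9]=[C:2]=O.N#[C:7][CH:4]=O>>C=[C:9]([C:2](=O)[C:7]#N)[CH:4]=O`, which bonds change between the labelled atoms, and how high is the barrier?

The ring of atoms in which the bonds change at the saddle point has four members: C2, C9, C4 and C7, in that order round the ring. Sorted by what happens to the bonds, this step stands with steps that start from two molecules, from a public data set, recomputed at one level, in which likewise two carbon-carbon bonds form, a carbon-carbon bond breaks and a carbon-carbon double bond becomes a single bond. Membership goes by the changing bonds and by which of them share an atom, not by what else the molecules bear; the largest member has 10 non-hydrogen atoms.

One molecule is a chain of cumulated double bonds: a methylene end on C9, C9 doubly bonded to C2, and C2 doubly bonded to an oxygen atom. The other molecule is formyl cyanide: C4 is an aldehyde carbon, bearing a hydrogen atom and a doubly bonded oxygen atom, and C7 is the carbon of the cyano group, joined to C4 by a single bond. C2-C7 forms, joining the cyano carbon to the chain's oxygen-bearing carbon. C9-C4 forms in the same step, joining the chain carbon next to the methylene end to the aldehyde carbon. C4-C7 breaks, which parts the cyano group from the aldehyde carbon. C2-C9 drops to a single bond. In the product, C2 is a carbonyl carbon bearing its oxygen atom, the cyano group and C9, and C9 bears the methylene group, C2 and the formyl group built on C4.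

In this class two molecules meet at the saddle point; its barriers here are measured from the separated molecules, at B3LYP-D3(BJ)/def2-SVP, gas phase, on that level's own geometries and harmonic frequencies. No vibration is ever at rest; what all of them keep at absolute zero is the zero-point energy, and its change enters the barrier. This step's barrier: 20.5 kcal/mol in electronic energy, 21.9 kcal/mol with zero-point energy; the correction is +1.4 kcal/mol. Four in five of 186 counted steps of the class show a correction from +0.1 kcal/mol to +1.5 kcal/mol, median +0.9 kcal/mol; this step's correction lies inside that range. An estimate for a further step of the class: its electronic barrier and 0.9 kcal/mol on top, give or take 0.8 kcal/mol; at least four counted steps in five bear that out. Here: 21.4 kcal/mol by the sum, 21.9 kcal/mol by the calculation: 0.5 kcal/mol apart, inside the margin.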